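A: Start with what sits on the reacting atoms in `O=C(O)c1cc2[nH]c(-c3ccc(OCc4ccccc4)cc3)c(CC[CH:7]=[CH2:9])c(=O)n2n1.C1CCC([C:5]#[N+:8][O-:3])CC1>>O=C(O)c1cc2[nH]c(-c3ccc(OCc4ccccc4)cc3)c(CC[C@@H:7]3[CH2:9][C:5](C4CCCCC4)=[N:8][O:3]3)c(=O)n2n1`. C9 is a terminal methylene carbon, doubly bonded to C7. C7 carries one hydrogen and a chain of two methylene groups, and that chain joins it to the fused heterocycle. In the other reactant, C5 carries the cyclohexyl group and is triply bonded to N8. N8 bears a formal positive charge and is bonded to O3, which bears a formal negative charge.

B: What kind of step is that?

A: This is a cycloaddition of a nitrile oxide to a terminal alkene.

B: Which bonds have to change?

A: C9-C5 forms and C7-O3 forms. C9-C7 becomes a single bond. C5-N8 is drawn triple in the reactant and double in the product. N8-O3 is drawn single on both sides.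

B: What would one expect from the structures?

A: The forecaster saw the drawings, the bonds that change, the method and what was asked, and no number. The forecaster reasoned that the two saturated carbons would keep the heterocyclic core from acting on the alkene. It reasoned that a strongly exothermic addition should have an early transition state with both forming bonds long. The forecaster expected C9-C5 to be the shorter contact, since it thought the oxygen end would bond later at the more substituted C7.

B: And the height of the barrier?

A: The forecaster judged that the alkene should behave like a simple alkyl-substituted one. It reasoned that contact between the large substrate and the incoming nitrile oxide should lower the apparent barrier, and that the alkyl group on the alkene should help as well.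

B: Now the saddle point itself. How long are the two forming bonds?

A: The optimised structure shows lengths of 2.15 Å for C9-C5 and 2.33 Å for C7-O3 at the saddle point. The forecast of 2.25 Å for C9-C5 ended up 0.10 Å too long. The guess of 2.40 Å for C7-O3 was 0.07 Å too long.

B: And in the product?

A: There we have C9-C5 measuring 1.51 Å at the end of the path and C7-O3 measuring 1.45 Å at the end of the path.

B: Back to the saddle point. What do the bonds themselves look like there?

A: GFN2-xTB provided both the charges and the Wiberg bond orders. The forming bonds show a C9-C5 bond order of 0.28 at the saddle and a C7-O3 bond order of 0.18. Inside the two partners stand a C9-C7 bond order of 1.68, a C5-N8 bond order of 2.10 and an N8-O3 bond order of 1.34.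

B: Which partner supplies charge?

A: The substrate has given up electron density at the transition state, and the cyclohexyl nitrile oxide has taken up electron density at the transition state.

B: What is the barrier?

A: The measure is gas-phase electronic energy, from the separate molecules. A neural network potential named OrbMol v2 gave energies and geometries. The potential approximates ωB97M-V/def2-TZVPD. Energies and geometries both carry a correction from a small network trained on related steps at the potential's target DFT level. The computation returns a barrier of 10.4 kcal/mol. The blind guess of 10.0 kcal/mol for the barrier proved 0.4 kcal/mol too low. The path began from one starting conformer.

B: Where does the step finish?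

A: It closes with an energy change of -52.8 kcal/mol between the separated, relaxed molecules of the two sides.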